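`C/[C:9](CC#N)=[S+:7]\[O-:3].CC(=O)[C:5]#[CH:1]`

The ring in which the bonds change has five atoms: C9, S7 and O3 from one reactant, C5 and C1 from the other. The reactant that supplies three of these atoms is `C/[C:9](CC#N)=[S+:7]\[O-:3]`. Its atoms C9, S7 and O3 form an open chain, with a double bond drawn between C9 and S7 and a single bond drawn between S7 and O3. S7 carries a formal positive charge and O3 a formal negative charge. C9 bears a methyl group and a cyanomethyl group; as drawn, the methyl group stands cis to O3 across the double bond and the cyanomethyl group stands trans to it. The other reactant, `CC(=O)[C:5]#[CH:1]`, is a terminal alkyne. Its triple bond joins C5 and C1. C5 bears the acetyl group, and C1 is the terminal carbon, with one hydrogen.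

The two ends of the open chain meet the two carbons of the triple bond in one drawn step. The C9-C1 bond forms at one side of the ring and the O3-C5 bond forms at the other. In the same step, C9-S7 drops to a single bond and C1-C5 drops to a double bond. The formal charges on S7 and O3 are absent from the drawn product.

That product, `CC(=O)[C:5]1=[CH:1][C@:9](C)(CC#N)[S:7][O:3]1`, is a neutral ring of five atoms, read round as C5, C1, C9, S7, O3 and back to C5. The acetyl group stays on C5, which is the ring neighbour of O3, and the hydrogen stays on C1. The methyl and cyanomethyl groups both stay on C9, which lies between C1 and S7 and is drawn as a stereocentre of one configuration. The cyano group and the ketone carbonyl of the acetyl group stand outside the ring, drawn as in the reactants.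

This reaction's class has a card, which rests on 43 reactions of our own computing; each is, as drawn, a 1,3-dipolar cycloaddition of a sulfine (a thiocarbonyl oxide) to an alkyne, and has a path that joins its two ends; all of them are computed here along the path that bonds the substituted carbon of the alkyne to the oxygen end of the dipole, and vary in the group trans to the oxygen on the thiocarbonyl S-oxide's methyl-bearing carbon and in the group on the triple bond. A barrier counts from the separated molecules; all energies are electronic, at ωB97M-V/def2-TZVP//B3LYP-D3(BJ)/def2-SVP in the gas phase. The card's barriers have a median of 21.2 kcal/mol; eight of ten lie between 18.5 kcal/mol and 23.8 kcal/mol. Tried on its own members, each left out in turn, the median of the others misses the calculated barrier by 1.7 kcal/mol on the mean; 60% of these estimates lie within two kcal/mol. For this reaction the estimate, the median of the other members, is 21.3 kcal/mol. The calculation gives a barrier of 20.3 kcal/mol. Against the card's middle eight tenths this barrier lies inside the span. The estimate missed by 1.0 kcal/mol, too high; that is smaller than the card's mean error of 1.7 kcal/mol. At the saddle point, C9-C1: between 2.06 Å and 2.26 Å in eight of ten of the card's reactions, 2.13 Å by the card's estimate, 2.10 Å in the calculation; O3-C5: between 2.08 Å and 2.44 Å in eight of ten of the card's reactions, 2.28 Å by the card's estimate, 2.34 Å in the calculation. The saddle point is early, judged by how far the bond changes have come.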